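`CC[C:7](C)=[C:2]=O.COC(=O)OC[CH:4]=[O:3]`

Question: what does exchanging the ethyl group on C7 for a chlorine do to the barrier and the transition state when a ketene adds to an aldehyde?

Answer. In the ethyl member the ketene is `CC[C:7](C)=[C:2]=O`, whose C7 bears a methyl and an ethyl group. In the chloro member it is `C[C:7](Cl)=[C:2]=O`, whose C7 bears a methyl group and a chlorine. C2 is the central ketene carbon and carries the ketene oxygen. The aldehyde `COC(=O)OC[CH:4]=[O:3]` is the same in both members: C4 is its carbonyl carbon, O3 its carbonyl oxygen, and a methylene group on C4 links it to the carbonate. The varied group therefore sits directly on C7, an atom of a new bond: C7-C4 forms and C2-O3 forms, while C7-C2 and C4-O3 each drop to a single bond. The product of the ethyl member, `CC[C@]1(C)C(=O)O[C@@H]1COC(=O)OC`, holds a four-membered ring.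

The forecaster reasoned that the aldehyde oxygen would attack C2 and that this would place negative character on the ketene out to C7. A chlorine on C7 should stabilise that charge and should make the ketene a better electrophile. An ethyl group should push electrons the other way. The forecaster also thought that ethyl would take up more room as C7 became quaternary. The forecaster concluded that the chloro member should have the lower barrier, and it guessed a size for the gap.

Energies are given in electronic energy at ωB97M-V/def2-TZVP//B3LYP-D3(BJ)/def2-SVP in the gas phase, unless something else is named, and a barrier is counted from the separated molecules. The blind forecast that the chloro member would have the lower barrier does not hold: the barrier in electronic energy above the separated molecules at ωB97M-V/def2-TZVP//B3LYP-D3(BJ)/def2-SVP in the gas phase for the chloro member, 24.4 kcal/mol, is higher than that for the ethyl member, 23.3 kcal/mol. As for the size, the blind forecast of 3.0 kcal/mol for the gap by which the chloro member would lie below the other, both barriers taken in electronic energy above the separated molecules at ωB97M-V/def2-TZVP//B3LYP-D3(BJ)/def2-SVP in the gas phase, came out 4.1 kcal/mol too large. The barrier in electronic energy above the separated molecules at ωB97M-V/def2-TZVP//B3LYP-D3(BJ)/def2-SVP in the gas phase of the ethyl member lies 1.1 kcal/mol below that of the chloro member.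

Now to the two transition states. By bond order is meant the Wiberg bond order in the IAO basis, by charge the IAO charge, at B3LYP-D3(BJ)/def2-SVP. The bond to ask about next is the one at the varied atom, and for it the share of its change in bond order that C7-C4 has made at the transition state of the ethyl member, 38%, is larger than that at the transition state of the chloro member, 25%. Turning to the carbon-oxygen bond, the share of its change in bond order that C2-O3 has made at the transition state of the ethyl member, 30%, is smaller than that at the transition state of the chloro member, 57%. At the transition state of the chloro member, C7-C4 is less advanced than C2-O3. As for the position along the path, the transition state of the chloro member is central, and the transition state of the ethyl member is early.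

The charges come next, on the ketene carbons: the charge on C7 at the transition state of the chloro member, -0.16 e, is more negative than that at the transition state of the ethyl member, -0.11 e, and the charge on C2 at the transition state of the chloro member, 0.42 e, is more negative than that at the transition state of the ethyl member, 0.47 e. On the aldehyde atoms, the charge on C4 at the transition state of the chloro member, 0.22 e, and that at the transition state of the ethyl member, 0.20 e, are about the same, and the charge on O3 at the transition state of the chloro member, -0.30 e, is more positive than that at the transition state of the ethyl member, -0.49 e.

At the end of the step, the reaction energy in electronic energy between the separate, relaxed molecules of the two sides at ωB97M-V/def2-TZVP//B3LYP-D3(BJ)/def2-SVP in the gas phase for the chloro member, -40.6 kcal/mol, is lower than that for the ethyl member, -36.9 kcal/mol.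

Does the progress of C7-C4 go along with the barrier here?

In this pair the lower barrier in electronic energy above the separated molecules at ωB97M-V/def2-TZVP//B3LYP-D3(BJ)/def2-SVP in the gas phase goes with the larger share of its change in bond order that C7-C4 has made at the transition state.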